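Two alkenes meet the same three-atom unit, `CC(C)/[CH:4]=[S+:6]/[O-:8]`, in which C4 carries an isopropyl group and is joined to S6, and S6 to O8. One partner is `[CH2:1]=[CH:9]C`, with a methyl group on C9; the other is `[CH2:1]=[CH:9]C=O`, with a formyl group on C9. C1, at the other end of the double bond, is a bare methylene end in both. The one change sits on an atom that gains a bond. C4-C9 forms at that atom, O8-C1 forms at C1, and a five-membered ring closes, giving `CC(C)[C@H]1SOC[C@@H]1C` and `CC(C)[C@H]1SOC[C@@H]1C=O`.

What should the group on C9 do? The forecaster reasoned that a formyl group would pull electron density out of the double bond and leave C1 as the electron-poor end. It expected the carbonyl to take up the partial charges forming at the transition state, which would bring the barrier down. A methyl group should push density mildly into the double bond and make the alkene a poorer acceptor. From this the forecaster concluded that the formyl member would have the lower barrier. It guessed a definite figure for the gap as well.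

Unless something else is named, an energy here is an electronic energy at ωB97M-V/def2-TZVP on geometries from B3LYP-D3(BJ)/def2-SVP in the gas phase, and a barrier is counted from the separated molecules. On the two barriers, the blind forecast that the formyl member would have the lower barrier holds: the barrier in electronic energy above the separated molecules at ωB97M-V/def2-TZVP//B3LYP-D3(BJ)/def2-SVP in the gas phase for the formyl member, 16.1 kcal/mol, is lower than that for the methyl member, 22.5 kcal/mol. The blind forecast of 3.0 kcal/mol for the gap by which the formyl member would lie below the other, both barriers taken in electronic energy above the separated molecules at ωB97M-V/def2-TZVP//B3LYP-D3(BJ)/def2-SVP in the gas phase, came out 3.4 kcal/mol too small. In the calculation, the barrier in electronic energy above the separated molecules at ωB97M-V/def2-TZVP//B3LYP-D3(BJ)/def2-SVP in the gas phase of the formyl member lies 6.4 kcal/mol below that of the methyl member.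

What do the two transition states look like? In each the reacting atoms form a ring of five atoms, exo, and the formyl member is s-trans as well. The transition state is early in both members. How far has each bond come? Bond orders are Wiberg bond orders in the IAO basis, at B3LYP-D3(BJ)/def2-SVP.

The group stands on C9. The bond to ask about next is C4-C9, which joins C9 to the three-atom unit. The share of its change in bond order that C4-C9 has made at the transition state of the formyl member, 31%, is smaller than that at the transition state of the methyl member, 38%. Then comes O8-C1, at the carbon that carries no group. The share of its change in bond order that O8-C1 has made at the transition state of the methyl member, 35%, is smaller than that at the transition state of the formyl member, 45%. Within the methyl member, at the transition state of the methyl member, C4-C9 and O8-C1 are about equally far along. For the pair of forming bonds as a whole, the mean share of their change in bond order that the two forming bonds have made at the transition state of the methyl member, 36%, and that at the transition state of the formyl member, 38%, are about the same.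

How evenly do the two bonds change? The synchronicity at the transition state of the methyl member, 0.95, is larger than that at the transition state of the formyl member, 0.81.

Where does the step end? Both members end in the five-membered ring. The reaction energy in electronic energy between the separate, relaxed molecules of the two sides at ωB97M-V/def2-TZVP//B3LYP-D3(BJ)/def2-SVP in the gas phase for the formyl member, -32.5 kcal/mol, is higher than that for the methyl member, -35.3 kcal/mol. A second pair of barriers stands beside these: the barrier in electronic energy above the separated molecules at B3LYP-D3(BJ)/def2-SVP in the gas phase for the methyl member, 11.6 kcal/mol, is higher than that for the formyl member, 4.2 kcal/mol.

Does the share of O8-C1 at the transition state go along with the barrier here? In this pair the lower barrier in electronic energy above the separated molecules at ωB97M-V/def2-TZVP//B3LYP-D3(BJ)/def2-SVP in the gas phase goes with the larger share of its change in bond order that O8-C1 has made at the transition state.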